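`C[C:3]1(C)[CH:5]=[CH:4][C:7](c2ccccn2)=[CH:9][S:6]1`

Two methyl groups sit on C3, the one saturated carbon of the ring, and C3 is bonded to the sulfur atom S6. On its other side S6 is bonded to C9, a ring carbon that bears one hydrogen and is double-bonded to C7. C7 carries a pyridine ring, joined through the carbon next to the pyridine nitrogen. C3 also has C5 as a neighbour, C5 is double-bonded to C4, and C4 is bonded to C7. That makes a ring of six atoms, with sulfur as its one heteroatom.

What does the step do to this ring? Drawn with labels, it runs `C[C:3]1(C)[CH:5]=[CH:4][C:7](c2ccccn2)=[CH:9][S:6]1>>C[C:3](C)=[CH:5]/[CH:4]=[C:7](/c1ccccn1)[CH:9]=[S:6]`.

The step drawn here, read from left to right, is a six-electron ring opening of a 2H-thiopyran, in which the bond from sulfur to the saturated ring carbon breaks, to an open-chain thiocarbonyl compound with a cis middle double bond.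

Which bonds change in the drawing? S6-C3 breaks. S6-C9, C3-C5 and C4-C7 each rise to a double bond. C5-C4 and C7-C9 each drop to a single bond.

Where were the structures found? The saddle point and the minima on both sides were optimised at B3LYP-D3(BJ)/def2-SVP, and B3LYP/def2-SVP and M06-2X/6-311+G(d,p) are single points on those structures. Three questions stay open. How high is the barrier at each level? Where does the open-chain product lie against the ring? How large are the shifts from level to level?

The energies need a convention: read every energy as electronic energy at B3LYP-D3(BJ)/def2-SVP in the gas phase unless the sentence names something else, and every barrier as measured from the reactant at its lowest located minimum.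

Now the barrier. One set of structures, the saddle point and the minima on both sides as optimised at B3LYP-D3(BJ)/def2-SVP, gives a barrier in electronic energy above the reactant at its lowest located minimum in the gas phase of 23.2 kcal/mol at B3LYP-D3(BJ)/def2-SVP, 23.0 kcal/mol at B3LYP/def2-SVP and 28.7 kcal/mol at M06-2X/6-311+G(d,p).

Now the step as a whole, from ring to open chain. The optimised structures give a 14.0 kcal/mol reaction energy at B3LYP-D3(BJ)/def2-SVP in the gas phase, in electronic energy, between the reactant and the product, each at its lowest located minimum. The first single point yields a 10.5 kcal/mol reaction energy at B3LYP/def2-SVP//B3LYP-D3(BJ)/def2-SVP in the gas phase, in electronic energy, between the reactant and the product, each at its lowest located minimum. The second single point yields a 19.0 kcal/mol reaction energy at M06-2X/6-311+G(d,p)//B3LYP-D3(BJ)/def2-SVP in the gas phase, in electronic energy, between the reactant and the product, each at its lowest located minimum.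

That leaves the shifts in the barrier. What does the dispersion term do to it? At B3LYP-D3(BJ)/def2-SVP, in electronic energy, the D3(BJ) dispersion term moves the barrier, counted from the reactant at its lowest located minimum, by 0.2 kcal/mol, which counts as about the same.

And what separates the remaining level from the level of the geometry? From B3LYP-D3(BJ)/def2-SVP to M06-2X/6-311+G(d,p)//B3LYP-D3(BJ)/def2-SVP the barrier, counted from the reactant at its lowest located minimum, rises by 5.5 kcal/mol; both barriers are in electronic energy in the gas phase.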